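How far along its path does the saddle point lie for `COC(OC)[C@:6]1(C(F)(F)F)[CH2:7][C:5](=O)[O:4]1>>COC(OC)[C:6](C(F)(F)F)=[O:4].O=[C:5]=[CH2:7]`, and where does that stand among steps of the same class?

Start with the bonds that have to change. C7-C6 breaks and O4-C5 breaks. C7-C5 rises to a double bond, and C6-O4 rises to a double bond. No new bond joins atoms that were unbonded in the reactant. The step drawn here, read from left to right, is a [2+2] cycloreversion of a beta-lactone to a ketene and a carbonyl compound.

Now take the molecules one at a time. The reactant `COC(OC)[C@:6]1(C(F)(F)F)[CH2:7][C:5](=O)[O:4]1` holds a four-membered ring: O4 is bonded to C5 and to C6, C6 is bonded to C7, and C7 is bonded to C5. C5 is the carbonyl carbon of the lactone. Beyond its two ring bonds it carries a doubly bonded oxygen, which has no label and stays on C5 through the step. C7 is a methylene group, with two hydrogens beside its two ring bonds. C6 carries no hydrogen. Beyond O4 and C7 it bears a trifluoromethyl group and a carbon with one hydrogen and two methoxy groups. As drawn, C6 is a stereocentre with one configuration given.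

Look at the two bonds that break. C7-C6 and O4-C5 share no atom; they stand opposite each other in the ring. Cut both, and the ring falls into two molecules, one holding C6 and O4, the other holding C5 and C7. The remaining two ring bonds are the ones that rise to double bonds.

The carbonyl compound `COC(OC)[C:6](C(F)(F)F)=[O:4]` has C6 as its carbonyl carbon and O4 as its carbonyl oxygen. The trifluoromethyl group and the carbon with the two methoxy groups both stay on C6, and neither changes. C6 now has three neighbours and is no longer a stereocentre. The ketene `O=[C:5]=[CH2:7]` has C7 as its methylene end, still with its two hydrogens, and C5 in the middle, doubly bonded to C7 and to the oxygen it carried from the start. Every atom of the reactant ends up in one of these two molecules.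

Energies are electronic, at B3LYP-D3(BJ)/def2-SVP in the gas phase, counted from the minimum at the reactant end of the path; how far a bond has come means the share made of its change in Wiberg bond order between the path's two ends. 53.3 kcal/mol up to the saddle point, +33.6 kcal/mol from end to end of the path. The saddle point has C7-C6 at 1.80 Å (bond order 0.57) and O4-C5 at 2.33 Å (bond order 0.14). 64%: so far, on the mean, the two breaking bonds have come at the saddle point; over 143 steps of the class, computed alike, the median is 62%, and the middle eight tenths run from 55% to 68%: this step lies inside that span. Cut in two at their median reaction energy, +25.4 kcal/mol, these steps part so: the less uphill half has its saddle points at a median of 57%, the other half at 65%: in this class the bonds have come less far at the saddle points of the less uphill steps; this step is of the more uphill half. Its class beside two others computed alike, in the order of their median reaction energies; each gives that median and the median of how far the bonds have come at the saddle points: an addition of a singlet carbene to an alkyne (a cyclopropene forms), 45 steps: -66.8 kcal/mol, 26%; a [2+2] cycloaddition of a ketene with a carbonyl compound to a beta-lactone, 342 steps: -30.7 kcal/mol, 34%; this step's class, 143 steps: +25.4 kcal/mol, 62%.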